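Reading `c1ccc([C:1]#[N+:4][S-:8])cc1.C[C:2]#[C:9]CO>>C[c:2]1[c:1](-c2ccccc2)[n:4][s:8][c:9]1CO`, the bonds to be made are C1-C2 and S8-C9; the drawing breaks none. The left side holds two molecules. In one, C1 carries the phenyl ring and is joined by a triple bond to N4; N4 bears a formal positive charge and is bonded to S8, which bears a formal negative charge. In the other, a triple bond links C2 and C9; C2 carries the methyl group and C9 the hydroxymethyl group. The step drawn here, read from left to right, is a 1,3-dipolar cycloaddition of a nitrile sulfide to an alkyne.

The right side holds one molecule with a five-membered ring, made of one nitrogen, one sulfur and three carbon atoms. Going round that ring from the carbon with the phenyl group, the atoms run C1, C2, C9, S8, N4, and back to C1. The chain C1, N4, S8 thus has its two ends bonded to C2 and C9, the two ends of the former triple bond. C1-N4 and C2-C9 are drawn as triple bonds on the left and as ring bonds on the right. Each ring carbon carries one group, and N4 and S8 carry none. The product is drawn with no formal charges.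

The structures leave open how high the climb is, where on the path the transition state lies, and how far the forming bonds have come there. The path itself has to be consulted for these. Here the level is B3LYP-D3(BJ)/def2-SVP in the gas phase, energies are told in electronic energy and a barrier is measured from the complex of the two partners, save where something else is named. Bond orders are Wiberg bond orders in the IAO basis. Along the path the bonds change in one stage.

On the path, the distances to look at are C1-C2 and S8-C9, the two contacts that have to close. 3% into the stretch of the path in which the bonds change, the electronic energy at B3LYP-D3(BJ)/def2-SVP in the gas phase stands at 16.2 kcal/mol above the complex of the two partners; C1-C2 is 2.64 Å long (bond order 0.06), S8-C9 is 2.86 Å long (0.08).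

Where does the transition state lie? The transition state comes at 23% of the stretch of the path in which the bonds change. How high does it stand? The calculation finds a 20.1 kcal/mol barrier in electronic energy above the complex of the two partners at B3LYP-D3(BJ)/def2-SVP in the gas phase. Beside that stands a 21.5 kcal/mol barrier in electronic energy above the complex of the two partners at ωB97M-V/def2-TZVP//B3LYP-D3(BJ)/def2-SVP in the gas phase. How far have the two forming bonds come at the transition state? The two forming bonds have made 19% of their change in bond order at the transition state, on average: by that measure (under 40% early, over 60% late) it is early; where it lies on the way, in per cent of the stretch, is another measure.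

Beyond the saddle point, the eye returns to C1-C2 and S8-C9. 76% into the stretch of the path in which the bonds change, the electronic energy at B3LYP-D3(BJ)/def2-SVP in the gas phase stands at 28.4 kcal/mol below the complex of the two partners; C1-C2 is 1.54 Å long (bond order 1.06), S8-C9 is 2.14 Å long (0.92). The point at 76% of that stretch is not the path's end: its energy stands 37.0 kcal/mol above the minimum at the product end of the path. The calculation gives a reaction energy of -65.4 kcal/mol in electronic energy between the minima at the two ends of the path at B3LYP-D3(BJ)/def2-SVP in the gas phase. B3LYP-D3(BJ)/def2-SVP puts this step's reaction energy too high: on the same geometries ωB97M-V/def2-TZVP gives -74.1 kcal/mol.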